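In the azimine `C/[N:8]=[N+:9](\C)[N-:6]c1c(F)c(F)c(F)c(F)c1F` a methyl group sits on N8 and another on N9, and a pentafluorophenyl group sits on N6; in the alkyne `C[C:4]#[CH:2]` a methyl group sits on C4, and C2 bears a hydrogen. The product as drawn is `C[N:8]1[N:9](C)[N:6](c2c(F)c(F)c(F)c(F)c2F)[C:4](C)=[CH:2]1`. As drawn, from left to right, this step is a 1,3-dipolar cycloaddition of an azimine to an alkyne. The azimine is an open chain of three nitrogen atoms, N8, N9 and N6. N8 and N9 share a double bond, and N9, the central atom of the chain, carries a formal positive charge beside its methyl group. N6 carries the formal negative charge and is bonded to a benzene ring that has fluorine on all five of its other ring carbons: on both positions next to the point of attachment, on the two positions beyond those, and on the position opposite. The alkyne is a row of three carbon atoms: the methyl carbon, C4 and C2, with a triple bond between C4 and C2. Each end of the nitrogen chain bonds to one alkyne carbon: N8, with its methyl group, to C2, and N6, with its aryl group, to C4. Two bonds form, N8-C2 and N6-C4. In the same step N8-N9 drops to a single bond, and C2-C4 drops to a double bond. At the saddle point N8, N9, N6, C4 and C2 form a ring of five reacting atoms. The product is a neutral five-membered ring of three nitrogen atoms and two carbon atoms, whose one double bond joins C4 and C2. The geometries come from B3LYP-D3(BJ)/def2-SVP; the barriers, electronic energies in the gas phase, count from the separated molecules. Between B3LYP-D3(BJ)/def2-SVP and ωB97M-V/def2-TZVP this step's barrier moves by +7.4 kcal/mol: from 12.4 kcal/mol to 19.8 kcal/mol. In its class, 255 steps computed alike, the same change comes to +6.0 kcal/mol in the median and to between +3.8 kcal/mol and +7.3 kcal/mol in eight of ten: this step lies over the upper end of that span. A next step of this class computed alike: its barrier at B3LYP-D3(BJ)/def2-SVP plus the class's median, give or take 2.2 kcal/mol, is what to expect at ωB97M-V/def2-TZVP: it held in eight of ten or more of these steps. This step's own sum, 18.4 kcal/mol, misses its barrier at ωB97M-V/def2-TZVP by 1.4 kcal/mol: within the allowance.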